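`CN(C)[C:5]([N-:6][N+:8]#[C:7]C)=[O:9]`

A methyl group sits on C7 and a dimethylamino group on C5 in `CN(C)[C:5]([N-:6][N+:8]#[C:7]C)=[O:9]>>CN(C)[c:5]1[n:6][n:8][c:7](C)[o:9]1`. The starting molecule is an open chain. C7 is joined to N8 by a triple bond, and N8, with a formal positive charge, is bonded to N6, which has a formal negative charge. Neither nitrogen carries any further group. N6 is bonded in turn to C5, the carbon of a carbonyl group whose oxygen is O9. Counting along the chain from C7 through N8, N6 and C5 to O9 gives five atoms. O9 bonds to the far end of that chain: C7-O9 forms, and this new bond closes a five-membered ring. In the same step C5-O9 drops to a single bond, N6-C5 rises to a double bond, and C7-N8 goes from a triple to a double bond. The product is a neutral ring with no formal charges on N6 and N8, and O9 now bears two ring carbons.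

As drawn, this reaction is a ring closure of an N-acyl nitrile imine to a 1,3,4-oxadiazole; a card (the numbers of one class's reactions, counted together) of that class is counted over 36 such reactions that we have computed ourselves; they all start from a nitrile imine with a carbon-bound group on the nitrile carbon and an acyl, methoxycarbonyl, dimethylcarbamoyl or (methylthio)carbonyl group on the end nitrogen. Electronic energies throughout, at ωB97M-V/def2-TZVP//B3LYP-D3(BJ)/def2-SVP in the gas phase; barriers are measured from the minimum at the reactant end of the path. On the card the middle eight tenths of the barriers run from 4.8 kcal/mol to 5.7 kcal/mol, around a median of 5.1 kcal/mol. For a member left out, the estimate by the others' median lies 0.4 kcal/mol from its calculated barrier on the mean; it comes within two kcal/mol for 100% of the members. Left out in its turn, this reaction is given 5.1 kcal/mol. The calculation on this reaction itself puts the barrier at 6.6 kcal/mol. That lies over the upper end of the span of the card's middle eight tenths. The estimate missed by 1.5 kcal/mol, too low; that is larger than the card's mean error of 0.4 kcal/mol. At the saddle point, for C7-O9 the card's middle eight tenths run from 2.28 Å to 2.31 Å, the card's estimate is 2.30 Å, the calculated length 2.24 Å.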